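Question: how does `C[c:2]1[n:1][c:3](N)[c:5](C)[n:6]1C` contract to `C/N=C(\C)C1(N)N=C1C` in one elementary step, which bond moves when, and what does the climb cost?

Start with the drawn structures. The reactant is a five-membered ring holding two nitrogens, N1 and N6. C2 lies between them and bears a methyl group. N6 bears a methyl group as well. C3 carries the amino group and is joined to N1 and to C5, and C5 has a methyl group of its own. To reach the product, N6-C2 breaks and C3-C2 forms. C2, N1 and C3 then make up a three-membered ring, while C5 and N6 are left outside it as an imine side chain on C3.

From the structures alone the forecaster reasoned that the flat ring gives up its special stabilisation in exchange for a small ring containing a double bond. It reasoned that the methyl groups would help little and that the amino group on C3 would ease the change only slightly. The barrier was therefore expected to be very high. The forecaster thought that the methyl group on N6 makes this nitrogen a poorer partner once its bond to C2 is stretched. The rupture should thus be further along than the closure when the top is crossed. C3 and C2 were expected to stand noticeably apart there.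

Now the saddle point, where the reacting atoms form a ring of four atoms. The optimised structure has lengths of 1.94 Å for C3-C2 and 2.18 Å for N6-C2 at the transition state. For the closing contact, the forecast of 1.85 Å for C3-C2 came out 0.09 Å too short, which counts as a hit. The forecast of 2.05 Å for N6-C2 came out 0.13 Å too short, which counts as a hit.

How far has each bond come? A word on the measure: the bond orders are of Wiberg's kind, in the IAO basis and the charges are IAO charges, at B3LYP-D3(BJ)/def2-SVP. By this measure N6-C2 stands at 78% of its change in bond order at the transition state, and C3-C2 stands at 36% of its change in bond order. As to the sequence, along the path N6-C2 changes before C3-C2. On the question of which bond is further along, the blind forecast that N6-C2 would be further along than C3-C2 at the transition state holds: at the transition state, C3-C2 is less advanced than N6-C2.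

How high is the climb? The convention is this: what follows is electronic energy at ωB97M-V/def2-TZVP on geometries from B3LYP-D3(BJ)/def2-SVP in the gas phase wherever nothing else is named, with each barrier counted from the minimum at the reactant end of the path. The calculation finds a 99.9 kcal/mol barrier in electronic energy above the minimum at the reactant end of the path at ωB97M-V/def2-TZVP//B3LYP-D3(BJ)/def2-SVP in the gas phase. The step ends with a reaction energy of 55.5 kcal/mol in electronic energy between the minima at the two ends of the path at ωB97M-V/def2-TZVP//B3LYP-D3(BJ)/def2-SVP in the gas phase. Regarding the height, the blind forecast of 68.0 kcal/mol for the barrier in electronic energy above the minimum at the reactant end of the path at ωB97M-V/def2-TZVP//B3LYP-D3(BJ)/def2-SVP in the gas phase came out 31.9 kcal/mol too low.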